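Two bonds have to break in `C[C@:8]1(C(F)F)[CH2:7][O:5][C:3]1=O>>C[C:8](C(F)F)=[CH2:7].O=[C:3]=[O:5]`, C8-C3 and C7-O5. C8-C7 rises to a double bond, and O5-C3 rises to a double bond as well. Reading the left side: the ring has four atoms, C8, C7, O5 and C3, and C3 also carries the carbonyl oxygen. On the right, C3 leaves with O5 and that carbonyl oxygen as `O=C=O`. C8 carries the methyl group and the difluoromethyl group and keeps both in the alkene `[CH2:7]=[C:8](C)C(F)F`, where C7 is the methylene end. C8 has a stereo mark in `C[C@]1(C(F)F)COC1=O` and none in `C=C(C)C(F)F`.

As drawn, from left to right, this step is a loss of carbon dioxide from a beta-lactone ([2+2] cycloreversion to an alkene).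

The saddle point and the minima on both sides were optimised at B3LYP-D3(BJ)/def2-SVP. Every other level in these notes is a single point on those geometries: the structures stay as optimised, and only the energy is taken anew. Reminder to self: a barrier is always a barrier at some level, so the level gets written down with every figure. Two things are open here. How high is the saddle point where these four bonds change? And how much does that height differ from level to level?

Energies are given in electronic energy at B3LYP-D3(BJ)/def2-SVP in the gas phase, unless something else is named, and a barrier is counted from the reactant at its lowest located minimum. The starting figure for these notes is a barrier of 39.8 kcal/mol in electronic energy above the reactant at its lowest located minimum at B3LYP-D3(BJ)/def2-SVP in the gas phase. The first single point on my list brings a barrier of 39.4 kcal/mol in electronic energy above the reactant at its lowest located minimum at B3LYP-D3(BJ)/6-31G(d)//B3LYP-D3(BJ)/def2-SVP in the gas phase. The second brings a barrier of 37.0 kcal/mol in electronic energy above the reactant at its lowest located minimum at B3LYP-D3(BJ)/def2-TZVP//B3LYP-D3(BJ)/def2-SVP in the gas phase. Now the entries from ωB97X-D/def2-SVP onward, which I keep in one run as well. The list continues with a barrier of 46.5 kcal/mol in electronic energy above the reactant at its lowest located minimum at ωB97X-D/def2-SVP//B3LYP-D3(BJ)/def2-SVP in the gas phase. Next on it stands a barrier of 43.9 kcal/mol in electronic energy above the reactant at its lowest located minimum at ωB97X-D/def2-TZVP//B3LYP-D3(BJ)/def2-SVP in the gas phase. The list closes with a barrier of 43.3 kcal/mol in electronic energy above the reactant at its lowest located minimum at ωB97X-D/6-311+G(d,p)//B3LYP-D3(BJ)/def2-SVP in the gas phase.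

Now the other end of the step. How far apart are the ring on the left and the pair on the right, with each molecule relaxed alone? The entry to hold on to is a reaction energy in electronic energy between the separate, relaxed molecules of the two sides at B3LYP-D3(BJ)/def2-SVP in the gas phase that comes to -11.2 kcal/mol. Beside it I note a reaction energy in electronic energy between the separate, relaxed molecules of the two sides at B3LYP-D3(BJ)/6-31G(d)//B3LYP-D3(BJ)/def2-SVP in the gas phase that comes to -9.6 kcal/mol. Then comes a reaction energy in electronic energy between the separate, relaxed molecules of the two sides at B3LYP-D3(BJ)/def2-TZVP//B3LYP-D3(BJ)/def2-SVP in the gas phase that comes to -18.0 kcal/mol. The next entry is a reaction energy in electronic energy between the separate, relaxed molecules of the two sides at ωB97X-D/def2-SVP//B3LYP-D3(BJ)/def2-SVP in the gas phase that comes to -7.3 kcal/mol. After that comes a reaction energy in electronic energy between the separate, relaxed molecules of the two sides at ωB97X-D/def2-TZVP//B3LYP-D3(BJ)/def2-SVP in the gas phase that comes to -13.3 kcal/mol. The closing entry is a reaction energy in electronic energy between the separate, relaxed molecules of the two sides at ωB97X-D/6-311+G(d,p)//B3LYP-D3(BJ)/def2-SVP in the gas phase that comes to -12.7 kcal/mol.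

Back to the saddle point. How big is the gap between each single point and the barrier from the optimisation level? I keep the order used for the barriers, so that the two lists can be read side by side later. Set against B3LYP-D3(BJ)/def2-SVP, B3LYP-D3(BJ)/6-31G(d)//B3LYP-D3(BJ)/def2-SVP moves the barrier, counted from the reactant at its lowest located minimum, by 0.4 kcal/mol, which counts as about the same, both in electronic energy in the gas phase. Next, set against B3LYP-D3(BJ)/def2-SVP, B3LYP-D3(BJ)/def2-TZVP//B3LYP-D3(BJ)/def2-SVP lowers the barrier, counted from the reactant at its lowest located minimum, by 2.8 kcal/mol, both in electronic energy in the gas phase. On to the second half of the list: set against B3LYP-D3(BJ)/def2-SVP, ωB97X-D/def2-SVP//B3LYP-D3(BJ)/def2-SVP raises the barrier, counted from the reactant at its lowest located minimum, by 6.7 kcal/mol, both in electronic energy in the gas phase. Then, set against B3LYP-D3(BJ)/def2-SVP, ωB97X-D/def2-TZVP//B3LYP-D3(BJ)/def2-SVP raises the barrier, counted from the reactant at its lowest located minimum, by 4.1 kcal/mol, both in electronic energy in the gas phase. Finally, set against B3LYP-D3(BJ)/def2-SVP, ωB97X-D/6-311+G(d,p)//B3LYP-D3(BJ)/def2-SVP raises the barrier, counted from the reactant at its lowest located minimum, by 3.5 kcal/mol, both in electronic energy in the gas phase.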